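The reactant of `CC[C:4](=[O:3])/[CH:9]=[C:8](/C)[O:2][SiH3:5]>>CC/[C:4]([O:3][SiH3:5])=[CH:9]/[C:8](C)=[O:2]` carries its silyl group, Si5, on O2. O2 is bonded to C8, which also bears a methyl group and is double-bonded to C9. C9 carries one hydrogen and is joined to C4, which bears an ethyl group and the carbonyl oxygen O3. The step drawn here, read from left to right, is a 1,5-shift of a silyl group between the two oxygens of a silyl enol ether of a 1,3-dicarbonyl compound. In the drawing, O3-Si5 forms and O2-Si5 breaks. C8-O2 rises to a double bond and O3-C4 drops to a single bond. C4-C9 rises to a double bond and C9-C8 drops to a single bond.

The forecaster expected silicon to be five-coordinate at the transition state and to tolerate this well. With oxygen at both ends of the shift, it held that the barrier should stay below that of the corresponding proton shift in a free enol, a mistaken benchmark, since that proton shift is itself nearly barrierless. It reasoned that the silyl group must cover a real distance, and that the enone geometry should also cost energy. Both should keep the step clear of a nearly barrierless process. For the two ends of the step, the forecaster judged that ethyl and methyl would differ little electronically. It guessed that the product should lie slightly below the reactant, with ethyl on the alkene carbon and a methyl ketone left over.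

How high, then, is the climb? As a convention, energies are given in electronic energy at ωB97M-V/def2-TZVP//B3LYP-D3(BJ)/def2-SVP in the gas phase and a barrier is counted from the reactant at its lowest located minimum, unless something else is named. The calculation arrives at a barrier of 4.2 kcal/mol in electronic energy above the reactant at its lowest located minimum at ωB97M-V/def2-TZVP//B3LYP-D3(BJ)/def2-SVP in the gas phase. The blind forecast of 22.0 kcal/mol for the barrier in electronic energy above the reactant at its lowest located minimum at ωB97M-V/def2-TZVP//B3LYP-D3(BJ)/def2-SVP in the gas phase came out 17.8 kcal/mol too high.

The same saddle point can be quoted in other kinds of energy. The zero-point term comes in with a barrier of 4.3 kcal/mol in electronic energy with zero-point energy above the reactant at its lowest located minimum at ωB97M-V/def2-TZVP//B3LYP-D3(BJ)/def2-SVP in the gas phase. Enthalpy brings a barrier of 3.7 kcal/mol in enthalpy above the reactant at its lowest located minimum at ωB97M-V/def2-TZVP//B3LYP-D3(BJ)/def2-SVP in the gas phase. The free energy of activation is the difference in free energy between the transition state and the reactant, the quantity that enters transition-state theory for the rate constant. The harmonic treatment yields a barrier of 5.2 kcal/mol in free energy (harmonic, 1 atm) above the reactant at its lowest located minimum at ωB97M-V/def2-TZVP//B3LYP-D3(BJ)/def2-SVP in the gas phase. Its counterpart in the other standard state is a barrier of 5.2 kcal/mol in free energy (harmonic, 1 M) above the reactant at its lowest located minimum at ωB97M-V/def2-TZVP//B3LYP-D3(BJ)/def2-SVP in the gas phase. Treating the low modes after Grimme leads to a barrier of 4.8 kcal/mol in free energy (low modes after Grimme, 1 atm) above the reactant at its lowest located minimum at ωB97M-V/def2-TZVP//B3LYP-D3(BJ)/def2-SVP in the gas phase. The last kind on the way, with its own standard state, is a barrier of 4.8 kcal/mol in free energy (low modes after Grimme, 1 M) above the reactant at its lowest located minimum at ωB97M-V/def2-TZVP//B3LYP-D3(BJ)/def2-SVP in the gas phase.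

The level of theory is the next thing to vary. With the saddle point and the minima on both sides kept as optimised at B3LYP-D3(BJ)/def2-SVP, the barrier in electronic energy above the reactant at its lowest located minimum in the gas phase comes to 4.9 kcal/mol at B3LYP-D3(BJ)/def2-SVP, 4.0 kcal/mol at M06-2X/6-31G(d), 3.4 kcal/mol at PBE0-D3(BJ)/def2-TZVP, 4.8 kcal/mol at ωB97X-D/def2-SVP and 4.2 kcal/mol at ωB97M-V/def2-TZVP. Each of these levels can also be set against the level of the geometries. In electronic energy in the gas phase, the change from B3LYP-D3(BJ)/def2-SVP to M06-2X/6-31G(d)//B3LYP-D3(BJ)/def2-SVP moves the barrier, counted from the reactant at its lowest located minimum, by 0.9 kcal/mol: the two values count as about the same. Likewise, in electronic energy in the gas phase, the change from B3LYP-D3(BJ)/def2-SVP to ωB97X-D/def2-SVP//B3LYP-D3(BJ)/def2-SVP moves the barrier, counted from the reactant at its lowest located minimum, by 0.1 kcal/mol: the two values count as about the same. Finally, in electronic energy in the gas phase, the change from B3LYP-D3(BJ)/def2-SVP to PBE0-D3(BJ)/def2-TZVP//B3LYP-D3(BJ)/def2-SVP lowers the barrier, counted from the reactant at its lowest located minimum, by 1.5 kcal/mol.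

The step leads to the product, with the silyl group on O3. The path has a 0.3 kcal/mol reaction energy in electronic energy between the minima at the two ends of the path at ωB97M-V/def2-TZVP//B3LYP-D3(BJ)/def2-SVP in the gas phase. The two species show a 0.3 kcal/mol reaction energy in electronic energy between the reactant and the product, each at its lowest located minimum at ωB97M-V/def2-TZVP//B3LYP-D3(BJ)/def2-SVP in the gas phase. The geometry's own level returns a 0.6 kcal/mol reaction energy in electronic energy between the minima at the two ends of the path at B3LYP-D3(BJ)/def2-SVP in the gas phase. The blind forecast of -0.5 kcal/mol for the reaction energy in electronic energy between the reactant and the product, each at its lowest located minimum at ωB97M-V/def2-TZVP//B3LYP-D3(BJ)/def2-SVP in the gas phase came out 0.8 kcal/mol too low, which counts as a hit.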